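Let us start at the board with what is drawn: `COC/[CH:5]=[CH:8]/[CH:2]=[CH:4]/C.c1coc([CH:3]=[O:6])n1>>COC[C@H:5]1[CH:8]=[CH:2][C@@H:4](C)[O:6][C@H:3]1c1ncco1`. On the left stands the diene `C/[CH:4]=[CH:2]/[CH:8]=[CH:5]/COC`, a chain of four alkene carbons, C5, C8, C2 and C4, with a methoxymethyl group on C5 and a methyl group on C4. Beside it stands the aldehyde `[O:6]=[CH:3]c1ncco1`, whose carbonyl is C3 and O6, and whose C3 carries the oxazol-2-yl group. Our second reaction keeps this diene and takes the aldehyde `[O:6]=[CH:3]C(F)F`, where C3 carries the difluoromethyl group instead. That is the one change we have made.

Reading across the arrow, C5-C3 forms and C4-O6 forms, so a ring closes. Meanwhile C8-C2 rises to a double bond, C5-C8 and C2-C4 each drop to a single bond, and C3-O6 drops to a single bond as well. Notice where the group stands: directly on C3, an atom that gains a bond, and one atom away from O6, which gains a bond too.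

We have some questions for the calculation. How high is the barrier with each group? What happens at C5-C3, the bond on the group's own carbon? What happens at C4-O6? And where does each step end?

Unless something else is named, barriers are counted from the separated molecules and given in electronic energy, in the gas phase, at ωB97M-V/def2-TZVP//B3LYP-D3(BJ)/def2-SVP. Computing both aldehydes with this diene, we find that going from the difluoromethyl member to the oxazol-2-yl member raises the barrier in electronic energy above the separated molecules at ωB97M-V/def2-TZVP//B3LYP-D3(BJ)/def2-SVP in the gas phase by 1.1 kcal/mol, from 16.0 kcal/mol to 17.1 kcal/mol.

Now the two transition states, one bond at a time. Bond orders are Wiberg bond orders in the IAO basis, at B3LYP-D3(BJ)/def2-SVP. The group stands on C3. The bond to look at now is C5-C3. Here we find that the two members are about the same in the mean share of their change in bond order that the two forming bonds have made and the share of its change in bond order that C5-C3 has made, all at the transition state.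

That brings us to C4-O6, the bond from O6 to the other end of the diene. How much of its change has it made? The share of its change in bond order that C4-O6 has made at the transition state of the oxazol-2-yl member, 41%, is larger than that at the transition state of the difluoromethyl member, 32%. Which of the two new bonds stands further along within the difluoromethyl member? At the transition state of the difluoromethyl member, C4-O6 is less advanced than C5-C3. And how evenly do the two bonds change across the pair? The synchronicity at the transition state of the oxazol-2-yl member, 0.95, is larger than that at the transition state of the difluoromethyl member, 0.80.

The products as drawn are `COC[C@H:5]1[CH:8]=[CH:2][C@@H:4](C)[O:6][C@H:3]1c1ncco1` and `COC[C@@H:5]1[CH:8]=[CH:2][C@H:4](C)[O:6][C@@H:3]1C(F)F`, each a six-membered ring that holds O6 and the double bond C8-C2. In the calculation, the reaction energy in electronic energy between the separate, relaxed molecules of the two sides at ωB97M-V/def2-TZVP//B3LYP-D3(BJ)/def2-SVP in the gas phase for the difluoromethyl member, -34.4 kcal/mol, is lower than that for the oxazol-2-yl member, -29.0 kcal/mol.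

Finally, the calculation offers a second pair of barriers for the board: the barrier in electronic energy above the separated molecules at B3LYP-D3(BJ)/def2-SVP in the gas phase for the difluoromethyl member, 9.0 kcal/mol, is lower than that for the oxazol-2-yl member, 12.0 kcal/mol.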